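What can be read off before any calculation? The drawing comes first: `CO[B:6](OC)[C@@H:4]1[CH:9]=[CH:8][CH:1]=[C:2]1Br>>CO[B:6](OC)[C@:2]1(Br)[CH:4]=[CH:9][CH:8]=[CH:1]1`. The ring has five carbons. On the left, C4 is its saturated carbon, and it carries a hydrogen and boron with two methoxy groups. Next to it stands C2, which carries the bromine. On the right, boron and bromine share C2. B6-C2 forms and B6-C4 breaks. C4-C9 rises to a double bond. C1-C8 rises to a double bond. C2-C1 drops to a single bond. C8-C9 drops to a single bond. The step drawn here, read from left to right, is a [1,5]-sigmatropic shift of a boryl group around a cyclopentadiene ring.

What barrier should a reader look for? The forecaster reasoned that the empty orbital on boron could bridge C4 and C2. It reasoned that the two methoxy groups would donate lone-pair density into that orbital. That donation should raise the barrier. The forecaster thought that bromine would leave C2 slightly electron-poor and would give the bridging no help. And the balance between the two sides? The forecaster judged that bromine should be more comfortable on an unsaturated carbon. It expected boron and bromine on one carbon to be slightly less stable than the two groups kept apart, so the product should lie above the reactant.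

Those are arguments, and they need numbers. Unless something else is named, an energy here is an electronic energy at ωB97M-V/def2-TZVP on geometries from B3LYP-D3(BJ)/def2-SVP in the gas phase, and a barrier is counted from the reactant at its lowest located minimum.

How high is the saddle point, then? The calculation finds a barrier of 19.9 kcal/mol in electronic energy above the reactant at its lowest located minimum at ωB97M-V/def2-TZVP//B3LYP-D3(BJ)/def2-SVP in the gas phase. The blind forecast of 17.0 kcal/mol for the barrier in electronic energy above the reactant at its lowest located minimum at ωB97M-V/def2-TZVP//B3LYP-D3(BJ)/def2-SVP in the gas phase came out 2.9 kcal/mol too low.

Is that bare quantity the one to quote? Next in line stands a barrier of 18.8 kcal/mol in electronic energy with zero-point energy above the reactant at its lowest located minimum at ωB97M-V/def2-TZVP//B3LYP-D3(BJ)/def2-SVP in the gas phase. The enthalpy of activation is the difference in enthalpy between the saddle point and the reactant, with the vibrational and thermal terms included. For this step it appears as a barrier of 18.6 kcal/mol in enthalpy above the reactant at its lowest located minimum at ωB97M-V/def2-TZVP//B3LYP-D3(BJ)/def2-SVP in the gas phase. What of free energy? The harmonic treatment yields a barrier of 19.3 kcal/mol in free energy (harmonic, 1 atm) above the reactant at its lowest located minimum at ωB97M-V/def2-TZVP//B3LYP-D3(BJ)/def2-SVP in the gas phase. Does the handling of the low modes matter? That treatment yields a barrier of 19.1 kcal/mol in free energy (low modes after Grimme, 1 atm) above the reactant at its lowest located minimum at ωB97M-V/def2-TZVP//B3LYP-D3(BJ)/def2-SVP in the gas phase. And the standard state? The harmonic count then reads as a barrier of 19.3 kcal/mol in free energy (harmonic, 1 M) above the reactant at its lowest located minimum at ωB97M-V/def2-TZVP//B3LYP-D3(BJ)/def2-SVP in the gas phase, and the count after Grimme appears as a barrier of 19.1 kcal/mol in free energy (low modes after Grimme, 1 M) above the reactant at its lowest located minimum at ωB97M-V/def2-TZVP//B3LYP-D3(BJ)/def2-SVP in the gas phase.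

From where is all this counted? The minimum at the reactant end of the path is a starting point of its own, and from there the calculation has a barrier of 19.9 kcal/mol in electronic energy above the minimum at the reactant end of the path at ωB97M-V/def2-TZVP//B3LYP-D3(BJ)/def2-SVP in the gas phase.

Where does the step lead? The path ends with a 2.0 kcal/mol reaction energy in electronic energy between the minima at the two ends of the path at ωB97M-V/def2-TZVP//B3LYP-D3(BJ)/def2-SVP in the gas phase. The separate molecules show a 2.0 kcal/mol reaction energy in electronic energy between the separate, relaxed molecules of the two sides at ωB97M-V/def2-TZVP//B3LYP-D3(BJ)/def2-SVP in the gas phase. The same two minima show a 1.9 kcal/mol reaction energy in electronic energy between the minima at the two ends of the path at B3LYP-D3(BJ)/def2-SVP in the gas phase. The blind forecast of 2.0 kcal/mol for the reaction energy in electronic energy between the separate, relaxed molecules of the two sides at ωB97M-V/def2-TZVP//B3LYP-D3(BJ)/def2-SVP in the gas phase came out exactly right, which counts as a hit.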